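The molecule `C[N+:9](=[CH2:7])[N-:3]C(=O)C(F)(F)F` carries a formal plus on N9 and a formal minus on N3. A methylene end, C7, is double-bonded to N9, which also bears a methyl group, and N3 bears the trifluoroacetyl group. The alkyne `CO[C:5]#[CH:8]` has a methoxy group on C5 and a hydrogen on C8. Its counterpart `FC(F)(F)[C:5]#[CH:8]` has a trifluoromethyl group on C5 and the same hydrogen on C8. That group is the one change, and it sits directly on an atom that takes a new bond. For the methoxy member the step is drawn as `C[N+:9](=[CH2:7])[N-:3]C(=O)C(F)(F)F.CO[C:5]#[CH:8]>>CO[C:5]1=[CH:8][N:3](C(=O)C(F)(F)F)[N:9](C)[CH2:7]1`. The new bonds are C7-C5 and N3-C8. The product `COC1=CN(C(=O)C(F)(F)F)N(C)C1` holds a five-membered ring.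

The forecaster reasoned that N3 would be the nucleophilic end of the first molecule and C7 the electrophilic one. It expected the oxygen of the methoxy group to feed the triple bond and make C8 nucleophilic and C5 electrophilic. That would pair like with like at both new bonds, and the forecaster judged that approach to be mismatched. For the trifluoromethyl alkyne the forecaster expected a low empty orbital with its largest coefficient on C8. Attack of N3 on C8 should then be well matched, and C7 should close onto C5. The forecaster concluded that the trifluoromethyl member would have the lower barrier, and it guessed a size for the gap.

The setting, unless another is named: electronic energy, ωB97M-V/def2-TZVP//B3LYP-D3(BJ)/def2-SVP, the gas phase, with a barrier measured from the separated molecules. Concerning the two barriers, the blind forecast that the trifluoromethyl member would have the lower barrier holds: the barrier in electronic energy above the separated molecules at ωB97M-V/def2-TZVP//B3LYP-D3(BJ)/def2-SVP in the gas phase for the trifluoromethyl member, 7.7 kcal/mol, is lower than that for the methoxy member, 12.7 kcal/mol. The blind forecast of 5.0 kcal/mol for the gap by which the trifluoromethyl member would lie below the other, both barriers taken in electronic energy above the separated molecules at ωB97M-V/def2-TZVP//B3LYP-D3(BJ)/def2-SVP in the gas phase, came out exactly right, which counts as a hit. Between the two members, the barrier in electronic energy above the separated molecules at ωB97M-V/def2-TZVP//B3LYP-D3(BJ)/def2-SVP in the gas phase of the methoxy member lies 5.0 kcal/mol above that of the trifluoromethyl member. The method used for the geometries gives a second pair of barriers, and the barrier in electronic energy above the separated molecules at B3LYP-D3(BJ)/def2-SVP in the gas phase for the trifluoromethyl member, 1.8 kcal/mol, is lower than that for the methoxy member, 6.7 kcal/mol.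

Both paths end at the ring. The reaction energy in electronic energy between the separate, relaxed molecules of the two sides at ωB97M-V/def2-TZVP//B3LYP-D3(BJ)/def2-SVP in the gas phase for the trifluoromethyl member, -65.8 kcal/mol, is higher than that for the methoxy member, -67.8 kcal/mol.

Now to the two transition states. The charges are IAO charges and the bond orders are of Wiberg's kind, in the IAO basis, at B3LYP-D3(BJ)/def2-SVP. The transition state is early in both members. As for the progress of the forming bonds and what sits on the two dipole ends, the two members are about the same in the mean share of their change in bond order that the two forming bonds have made, the charge on C7 and the charge on N3, all at the transition state. Bond by bond, C7-C5 and N3-C8 are about equally far along at the transition state of the trifluoromethyl member. On how evenly the bonds change, the synchronicity at the transition state of the methoxy member, 0.77, is smaller than that at the transition state of the trifluoromethyl member, 0.91.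

The varied group stands on C5, the atom to look at next. There, the charge on C5 at the transition state of the trifluoromethyl member, -0.16 e, is more negative than that at the transition state of the methoxy member, 0.11 e. At its neighbour in the alkyne, the charge on C8 at the transition state of the methoxy member, -0.26 e, is more negative than that at the transition state of the trifluoromethyl member, -0.10 e.

Does the charge on C8 go along with the barrier here?

In this pair the lower barrier in electronic energy above the separated molecules at ωB97M-V/def2-TZVP//B3LYP-D3(BJ)/def2-SVP in the gas phase goes with the less negative charge on C8 at the transition state.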